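`CCC[N+:3]([B-:8](F)(F)[CH2:6][CH:2]=[CH2:4])=[CH2:5]>>CCC[N:3]([B:8](F)F)[CH2:5][CH2:4][CH:2]=[CH2:6]`

`COC(=O)C[N+:3]([B-:8](F)(F)[CH2:6][CH:2]=[CH2:4])=[CH2:5]>>COC(=O)C[N:3]([B:8](F)F)[CH2:5][CH2:4][CH:2]=[CH2:6]`

The two reactions drawn here belong to one class: read from left to right, each is a transfer of the allyl group from boron to the imine carbon within the adduct of an allylborane with an imine, over a ring of six, giving an aminoborane.

What stays the same in both reactions is the reacting core. B8 carries two fluorines and the allyl group, which is attached through C6 and has a double bond between C2 and C4. B8 is also bonded to N3; the drawing puts a formal negative charge on B8 and a formal positive charge on N3. N3 is doubly bonded to the methylene carbon C5. In the propyl member and the (methoxycarbonyl)methyl member alike, the new bond C4-C5 forms and C6-B8 breaks. In the same step, C2-C6 rises to a double bond, while C4-C2 and N3-C5 each drop to a single bond. The ring in which this happens runs through B8, N3, C5, C4, C2 and C6. The one group that is changed stands on N3: a propyl chain in the propyl member, and a methylene carrying a methyl ester in the (methoxycarbonyl)methyl member. N3 is a ring atom, bonded to C5, which gains a bond, and to B8, which loses one; the group itself lies outside the ring. Each product is a neutral aminoborane, in which N3 holds B8 with its two fluorines, the group, and C5, the start of a four-carbon chain ending in the C2-C6 double bond.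

Which barrier is the lower is said only for gaps over 1.0 kcal/mol; every barrier below is an electronic energy at B3LYP-D3(BJ)/def2-SVP; both members' barriers are counted from the reactant at its lowest located minimum; the geometries come from the gas phase for both media. The members are compared by their boat transition states, and the chair ones are left out.

In the gas phase the calculation gives 11.2 kcal/mol for the propyl member and 10.6 kcal/mol for the (methoxycarbonyl)methyl member: the two lie 0.6 kcal/mol apart, too close to call.

In a conductor-like polarizable continuum model of acetonitrile one finds a barrier of 14.5 kcal/mol for the propyl member and of 11.1 kcal/mol for the (methoxycarbonyl)methyl member; between the two lies a gap of 3.4 kcal/mol, the (methoxycarbonyl)methyl member being the lower.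

Going from the gas phase to the conductor-like model of acetonitrile, the barrier of the propyl member moves by +3.3 kcal/mol, that of the (methoxycarbonyl)methyl member by +0.5 kcal/mol: the gap (the (methoxycarbonyl)methyl member's barrier less the propyl member's) goes from -0.6 kcal/mol to -3.4 kcal/mol and so moves by 2.8 kcal/mol.

For the 182 pairs counted in this class, which 134 reactions make up, 2.0 kcal/mol is the median size of a barrier's move and 0.5 kcal/mol that of a gap's; eight of ten gaps move by 1.0 kcal/mol or less; of the 117 pairs whose gap is called in the gas phase, the order in the conductor-like model of acetonitrile is the same in 102, the reverse in none and too close to call in 15; this pair is one of those counted.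

With a further pair of the class in view, the gap in the gas phase carries over to the conductor-like model of acetonitrile as it is, within 1.0 kcal/mol in eight cases of ten; a barrier by itself moves by 2.0 kcal/mol in the median, at least twice as far as a gap (0.5 kcal/mol); these numbers are on the change of medium alone, not on how true the continuum model is.

This pair's own move of the gap, 2.8 kcal/mol, lies beyond the 1.0 kcal/mol that covers eight cases of ten; too close to call in the gas phase, the pair's order is called in the conductor-like model of acetonitrile: the (methoxycarbonyl)methyl member has the lower barrier.

How often such an estimate holds was counted on some computed cases of the class; for further cases it may hold less often.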